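What can be read from the drawing alone? The reactant `O/[CH:6]=[C:9](/O)N/[CH:4]=[CH:5]/[CH3:8]` is a chain. C6 is an alkene carbon that bears a hydroxyl group, and it is double-bonded to C9, which bears a second hydroxyl group and the nitrogen. On the other side of the nitrogen stands C4, double-bonded to C5, and C5 carries the methyl carbon C8 with the hydrogen H8. The product `O[CH2:6][C:9]1(O)N[CH:4]1[CH:5]=[CH2:8]` holds a three-membered ring of C9, the nitrogen and C4, with a hydroxymethyl group on C9 and a vinyl group on C4.

Which bonds must change? C8-H8 breaks. C6-H8 forms. C9-C4 forms and closes the small ring. C8-C5 rises to a double bond. C4-C5 drops to a single bond, and so does C9-C6. At the transition state the reacting atoms form a ring of six.

What would one expect without a single number? The forecaster reasoned, mistakenly, that the electron count of the cyclic hydrogen shift would stand against a smooth concerted route; the count is in fact that of a thermally allowed ene reaction. From that mistaken premise it reasoned that the hydrogen transfer would be the leading event, and that the ring closure would come as its consequence. The new bond from H8 to C6 was thus expected to change before the bond between C9 and C4, with the ring closing as a second, distinct stage. The forecaster pictured a transition state midway in the hydrogen transfer. The barrier was expected to be very high. The forecaster argued that the conjugation of the chain would be destroyed, that a small ring would have to be made, and that a bond of the methyl group would have to be cut, wrongly taking that group to be unactivated when it is allylic.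

What has to be fixed before any value can be weighed? For the energies, what follows is electronic energy at B3LYP-D3(BJ)/def2-SVP in the gas phase wherever nothing else is named, with each barrier counted from the minimum at the reactant end of the path. For the rest, the charges are IAO charges and the bond orders are of Wiberg's kind, in the IAO basis.

Where do the hydrogen and the two ring carbons stand on the reactant side of the summit? 27% into the stretch of the path in which the bonds change, the electronic energy at B3LYP-D3(BJ)/def2-SVP in the gas phase stands at 53.0 kcal/mol above the minimum at the reactant end of the path; C6-H8 is 1.91 Å long (bond order 0.09), C9-C4 is 2.02 Å long (0.14), C8-H8 is 1.13 Å long (0.84).

How high is the summit itself? The path passes over a barrier in electronic energy above the minimum at the reactant end of the path at B3LYP-D3(BJ)/def2-SVP in the gas phase that comes to 66.0 kcal/mol. A second look at the same geometries yields a barrier in electronic energy above the minimum at the reactant end of the path at ωB97M-V/def2-TZVP//B3LYP-D3(BJ)/def2-SVP in the gas phase that comes to 67.3 kcal/mol. On the height, the blind forecast of 52.0 kcal/mol for the barrier in electronic energy above the minimum at the reactant end of the path at B3LYP-D3(BJ)/def2-SVP in the gas phase came out 14.0 kcal/mol too low.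

Where on the path does that summit lie? The transition state comes at 46% of the stretch of the path in which the bonds change. As to its position, the blind forecast that the transition state would be central holds: judged by how far the bond changes have come, the transition state is central.

What does H8 do between its two carbons? In the calculation, along the path C8-H8 and C6-H8 change together.

And the ring bond, set against the arrival of the hydrogen? The blind forecast that C6-H8 would change before C9-C4 along the path meets numbers that point both ways: the bond orders put C9-C4 slightly ahead before the summit, but lean in the forecast's favour beyond it, where C6-H8 is ahead, though not by enough on every measure for a firm call.

What is there to look at beyond the summit? The hydrogen's two distances and the distance across the closing ring. 76% into the stretch of the path in which the bonds change, the electronic energy at B3LYP-D3(BJ)/def2-SVP in the gas phase stands at 46.9 kcal/mol above the minimum at the reactant end of the path; C6-H8 is 1.11 Å long (bond order 0.87), C9-C4 is 1.83 Å long (0.65), C8-H8 is 1.99 Å long (0.06).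

Does the path show a break between hydrogen transfer and ring closure? Regarding its shape, the blind forecast that the path would run in two stages does not hold: the path runs in one stage.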